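Student: What is drawn at the reacting atoms of this step, which bonds change between them, and what can I say about its barrier?

Tutor: Let us take the drawing slowly: `[CH:6]#[N+:4][CH2-:9].COC(=O)CC[C:3]#[CH:1]>>COC(=O)CC[C:3]1=[CH:1][CH2:9][N:4]=[CH:6]1`. The step drawn here, read from left to right, is a 1,3-dipolar cycloaddition of a nitrile ylide to an alkyne. In the ylide, C6 carries one hydrogen and a triple bond to N4. N4 bears a formal positive charge and is joined to C9, a methylene end with a formal negative charge. In the alkyne, C1 is the terminal carbon and carries one hydrogen, while C3 carries a two-carbon chain that ends in a methyl ester group. Two bonds form: C6-C3 joins the ylide's one-hydrogen carbon to the chain-bearing carbon of the alkyne, and C9-C1 joins the methylene end to the terminal carbon. The product `COC(=O)CC[C:3]1=[CH:1][CH2:9][N:4]=[CH:6]1` is a five-membered ring with no formal charges. C3-C1, a triple bond in the alkyne, is a double bond in this ring, and the ylide's carbon-nitrogen triple bond is a double bond here as well.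

The barriers told here are electronic energies, all at B3LYP-D3(BJ)/def2-SVP; each barrier stands above the separated molecules; nothing was optimised in a solvent model: the gas-phase geometries are kept, and the energy in such a model is computed on them as they are. From the gas phase to a conductor-like polarizable continuum model of toluene this step's barrier goes from 6.3 kcal/mol to 7.7 kcal/mol; that makes a shift of +1.4 kcal/mol. Looking at all 305 counted steps of this class, the barrier shifts by a median of +1.0 kcal/mol, in eight of ten steps by +0.6 kcal/mol to +1.4 kcal/mol; this step is one of the counted; it lies at the upper edge of that span. With a further step of the class in view, the class's rule gives that step's barrier in the conductor-like model of toluene as the one in the gas phase plus 1.0 kcal/mol; the margin on that is 0.4 kcal/mol, the farthest that the span runs from its median; no error of a continuum model is in that margin, only the spread of the shift. This step's barrier by the rule is 6.3 kcal/mol plus 1.0 kcal/mol, which is 7.3 kcal/mol; the calculation in the conductor-like model of toluene gives 7.7 kcal/mol, a distance of 0.4 kcal/mol, inside the margin; without the 1.0 kcal/mol of the rule the gap is 1.4 kcal/mol.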